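A: In `CC[C:1]#[N+:9][O-:5].N#C/[CH:8]=[CH:3]/Cl>>CC[C:1]1=[N:9][O:5][C@@H:3](Cl)[C@@H:8]1C#N`, which bonds have to be made between C1, C8, O5 and C3, and which have to give way?

B: The step drawn here, read from left to right, is a 1,3-dipolar cycloaddition of a nitrile oxide to an alkene. The new bonds are C1-C8 and O5-C3: two bonds form, each joining an end of one molecule to an end of the other. No bond breaks outright. C8-C3, the double bond of the alkene, drops to a single bond, and C1-N9, a triple bond in the nitrile oxide, stands as a double bond in the product.

The left side holds two molecules. The nitrile oxide carries an ethyl group on C1, a formal positive charge on N9 and a formal negative charge on O5, its terminal atom. The alkene has one hydrogen on each of its two carbons, with a cyano group on C8 and a chlorine on C3, and these two groups are drawn on opposite sides of the double bond. The right side holds one molecule, a ring of five atoms with no formal charges, running C1, N9, O5, C3, C8. In that ring, C3 and C8 are stereocentres, each drawn with a defined configuration.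

The comparison is of electronic energies in the gas phase; a reaction energy is the difference between the separate, relaxed molecules of the two sides; both levels are run on one set of geometries, from B3LYP-D3(BJ)/def2-SVP. This step's reaction energy reads -43.2 kcal/mol at M06-2X/def2-TZVP and -47.8 kcal/mol at ωB97M-V/def2-TZVP: a shift of -4.6 kcal/mol. Over 1,539 counted steps of this class, the shift has its median at -4.3 kcal/mol; -5.1 kcal/mol to -3.3 kcal/mol holds eight of ten; among those counted, this step lies inside that span. As to a further step of the class, the reaction energy at ωB97M-V/def2-TZVP is estimated as the one at M06-2X/def2-TZVP less 4.3 kcal/mol, allowing 1.0 kcal/mol, that span's farthest reach from its median; it is the shift's spread that the margin measures: how near either level comes to the true value is another matter. For this step the rule yields -43.2 kcal/mol less 4.3 kcal/mol, that is -47.5 kcal/mol, against -47.8 kcal/mol at ωB97M-V/def2-TZVP; 0.3 kcal/mol apart, inside the margin.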